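Which number do people mean when they talk about the barrier of this ring opening, given that several can be quoted for one saddle point?

Let us begin with the drawing: `C[C@H:7]1[CH:5]=[C:6](C=O)[O:2]1>>C/[CH:7]=[CH:5]\[C:6](C=O)=[O:2]`. C7 carries a methyl group and a hydrogen, C5 carries one hydrogen, and C6 carries a formyl group. O2 links C6 to C7. The reactant is a four-membered ring with one oxygen in it, and the product is an open chain.

Reading across the arrow, O2-C7 breaks. O2-C6 rises to a double bond, C5-C7 rises to a double bond, and C6-C5 drops to a single bond. The step drawn here, read from left to right, is a four-electron ring opening of a 2H-oxete.

A barrier is a difference between two points, the saddle point and a starting point. That leaves three questions. How high is the saddle point? From where is the height counted? What happens to the number when the same geometries go to other levels?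

We need a convention before any energy: barriers are counted from the reactant at its lowest located minimum; unless something else is named they are given in electronic energy, in the gas phase, at ωB97M-V/def2-TZVP//B3LYP-D3(BJ)/def2-SVP. On that count, the step has a 31.5 kcal/mol barrier in electronic energy above the reactant at its lowest located minimum at ωB97M-V/def2-TZVP//B3LYP-D3(BJ)/def2-SVP in the gas phase.

Now the starting point. This step begins from one molecule. Taken along its own path, the step has a 31.5 kcal/mol barrier in electronic energy above the minimum at the reactant end of the path at ωB97M-V/def2-TZVP//B3LYP-D3(BJ)/def2-SVP in the gas phase.

Next, keep the geometries and vary the method used for the energy. Side by side, the barrier in electronic energy above the reactant at its lowest located minimum in the gas phase, always with the saddle point and the minima on both sides as optimised at B3LYP-D3(BJ)/def2-SVP, comes to 28.8 kcal/mol at B3LYP-D3(BJ)/def2-SVP, 35.3 kcal/mol at M06-2X/6-31G(d), 34.4 kcal/mol at M06-2X/def2-TZVP, 31.6 kcal/mol at ωB97X-D/6-311+G(d,p) and 31.5 kcal/mol at ωB97M-V/def2-TZVP.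

Each shift can also be read against the level of the geometry. The first comparison is this one: set against B3LYP-D3(BJ)/def2-SVP, M06-2X/6-31G(d)//B3LYP-D3(BJ)/def2-SVP raises the barrier, counted from the reactant at its lowest located minimum, by 6.5 kcal/mol, both in electronic energy in the gas phase. The same functional with its other basis set comes next: set against B3LYP-D3(BJ)/def2-SVP, M06-2X/def2-TZVP//B3LYP-D3(BJ)/def2-SVP raises the barrier, counted from the reactant at its lowest located minimum, by 5.6 kcal/mol, both in electronic energy in the gas phase. The third comparison brings in another functional: set against B3LYP-D3(BJ)/def2-SVP, ωB97X-D/6-311+G(d,p)//B3LYP-D3(BJ)/def2-SVP raises the barrier, counted from the reactant at its lowest located minimum, by 2.8 kcal/mol, both in electronic energy in the gas phase.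

Where does the step lead? It ends at the open chain `C/[CH:7]=[CH:5]\[C:6](=[O:2])C=O`, with O2 doubly bonded to C6 beside the formyl group.

The step shows a -21.7 kcal/mol reaction energy in electronic energy between the minima at the two ends of the path at ωB97M-V/def2-TZVP//B3LYP-D3(BJ)/def2-SVP in the gas phase.

The path shows a -25.8 kcal/mol reaction energy in electronic energy between the minima at the two ends of the path at B3LYP-D3(BJ)/def2-SVP in the gas phase.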